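Let us start with the bonds, and you can read them off the labels in `C/[CH:3]=[CH:6]/[CH:1]=[CH:2]/Cl.COC(=O)OC[CH:4]=[O:7]>>COC(=O)OC[C@H:4]1[C@@H:3](C)[CH:6]=[CH:1][C@@H:2](Cl)[O:7]1`. Two new bonds have to form there, C3-C4 and C2-O7. No bond breaks outright. C4-O7 drops to a single bond, C3-C6 and C1-C2 each drop to a single bond, and C6-C1 rises to a double bond.

Is that the only way to pair the atoms? Take the diene `C/C=C/C=C/Cl` and the aldehyde `COC(=O)OCC=O` again, and match their ends the other way round, as in `C/[CH:3]=[CH:6]/[CH:1]=[CH:2]/Cl.COC(=O)OC[CH:4]=[O:7]>>COC(=O)OC[C@H:4]1[C@@H:2](Cl)[CH:1]=[CH:6][C@@H:3](C)[O:7]1`. Now C2-C4 and C3-O7 form. Look at what that does to the ring you get. Paths 1 and 2 put C2, the carbon with the chlorine, beside O7, and C3, the carbon with the methyl group, beside C4. Paths 3 and 4 swap those partners. Within each pair the new bonds are the same, and the paths differ by name: path 1 and path 3 are endo, path 2 and path 4 are exo. At every transition state the reacting atoms form a ring of six atoms.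

So you have two open questions. Which way of matching the ends has the lower barrier? And does the endo or exo name go with a gap between paths?

Before we follow each path, a word on terms: by bond order is meant the Wiberg bond order in the IAO basis, at B3LYP-D3(BJ)/def2-SVP. How far have the new bonds come at each saddle point? Start with path 1, which has lengths of 1.96 Å for C3-C4 and 2.08 Å for C2-O7 at the transition state of path 1. On this path, the two forming bonds have made 41% of their change in bond order on average.

Turn now to path 4, which has lengths of 2.03 Å for C2-C4 and 2.04 Å for C3-O7 at the transition state of path 4. Here the two forming bonds have made 42% of their change in bond order on average.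

Back to the first way of matching the ends, where path 2 has lengths of 2.01 Å for C3-C4 and 2.03 Å for C2-O7 at the transition state of path 2. For this one, the two forming bonds have made 42% of their change in bond order on average.

That leaves path 3, with lengths of 2.00 Å for C2-C4 and 2.07 Å for C3-O7 at the transition state of path 3. Again, the two forming bonds have made 42% of their change in bond order on average.

How high do these four saddle points stand? You need the convention for that: here the level is ωB97M-V/def2-TZVP//B3LYP-D3(BJ)/def2-SVP in the gas phase, energies are told in electronic energy and a barrier is measured from the separated molecules, save where something else is named. For the four paths, in rising order of the barrier in electronic energy above the separated molecules at ωB97M-V/def2-TZVP//B3LYP-D3(BJ)/def2-SVP in the gas phase: path 3, 19.8 kcal/mol, and path 4, 20.8 kcal/mol, about the same; path 1, 22.7 kcal/mol; path 2, 23.9 kcal/mol. The calculation spreads them over a range of 4.1 kcal/mol between the lowest and the highest value of the barrier in electronic energy above the separated molecules at ωB97M-V/def2-TZVP//B3LYP-D3(BJ)/def2-SVP in the gas phase in the series.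

Take the pair that makes C2-C4 and C3-O7. There, the barrier in electronic energy above the separated molecules at ωB97M-V/def2-TZVP//B3LYP-D3(BJ)/def2-SVP in the gas phase of path 4 and that of path 3 lie 0.9 kcal/mol apart, which counts as about the same. And can you pick one of the two? Path 3 and path 4 lie too close to name a winner.

Now set path 3 beside the endo path of the other pair: the barrier in electronic energy above the separated molecules at ωB97M-V/def2-TZVP//B3LYP-D3(BJ)/def2-SVP in the gas phase of path 3 lies 2.9 kcal/mol below that of path 1. Beside the exo path of that pair, the barrier in electronic energy above the separated molecules at ωB97M-V/def2-TZVP//B3LYP-D3(BJ)/def2-SVP in the gas phase of path 3 lies 4.1 kcal/mol below that of path 2.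

What sets the transition states apart? Begin with the balance between the two new bonds: in rising order of the synchronicity at the transition state: path 1, 0.71; path 2, 0.79, and path 3, 0.80, and path 4, 0.84, about the same. Look closer at the pair that makes C3-C4 and C2-O7. Here at the transition state of path 1, C3-C4 is further along than C2-O7, and at the transition state of path 2, C2-O7 is less advanced than C3-C4.

Where on the path do the saddle points stand? The transition state is central in all four paths.

And the ring products themselves? For those, in rising order of the reaction energy in electronic energy between the separate, relaxed molecules of the two sides at ωB97M-V/def2-TZVP//B3LYP-D3(BJ)/def2-SVP in the gas phase: path 2, -31.9 kcal/mol; path 3, -30.4 kcal/mol; path 4, -29.1 kcal/mol, and path 1, -28.9 kcal/mol, about the same.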